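I start with what sits on the reacting atoms. The step as drawn is `COC(=O)[C:8]#[N+:5][S-:3].c1cc([C:9]2=[CH:1]CCC2)co1>>COC(=O)[C:8]1=[N:5][S:3][C@@:9]2(c3ccoc3)CCC[C@@H:1]12`. As drawn, from left to right, this step is a 1,3-dipolar cycloaddition of a nitrile sulfide to an alkene.

I take the nitrile sulfide. C8 carries the methyl ester group. C8 is triple-bonded to N5, N5 has the formal positive charge, and S3 has the formal negative charge. Now the alkene. It lies in a five-membered carbon ring, and three methylene groups complete that ring. C9 bears the furan ring, joined through a ring carbon. C1 is the other alkene carbon, and it bears one hydrogen. That settles the substituents.

Now the bonds. Two bonds form: C8-C1 and S3-C9. C1-C9 drops to a single bond. C8-N5 is triple on the left and double on the right. S3 stays on N5. The new ring runs through C8, N5, S3, C9 and C1. The carbon ring and the new ring share C1 and C9. On the right, C9 holds S3, C1, the furan ring and a methylene group. C1 holds C8, C9, a methylene group and its hydrogen. The ester group stays on C8. I have my map of the atoms.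

Now I follow the path from the reactant end. The charges are IAO charges and the bond orders are of Wiberg's kind, in the IAO basis. Barriers are counted from the complex of the two partners; unless something else is named they are given in electronic energy, in the gas phase, at B3LYP-D3(BJ)/def2-SVP. I look at C8 and C1, then at S3 and C9. At 2% of the stretch of the path in which the bonds change the electronic energy at B3LYP-D3(BJ)/def2-SVP in the gas phase is 8.3 kcal/mol above the complex of the two partners, with C8-C1 at 2.55 Å (bond order 0.07), S3-C9 at 3.26 Å (0.04).

How high is the climb from the complex? The climb comes out as a barrier in electronic energy above the complex of the two partners at B3LYP-D3(BJ)/def2-SVP in the gas phase that comes to 11.3 kcal/mol. Beside it stands a barrier in electronic energy above the complex of the two partners at ωB97M-V/def2-TZVP//B3LYP-D3(BJ)/def2-SVP in the gas phase that comes to 15.3 kcal/mol.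

Where does the transition state lie? The transition state comes at 23% of the stretch of the path in which the bonds change. Judged by how far the bond changes have come, the transition state is early.

Do C8-C1 and S3-C9 change at once or one after the other? Along the path C8-C1 changes before S3-C9. Along the path the bonds change in one stage.

Where on the stretch does each new bond pass the midpoint of its change? C8-C1 reaches half of its change at 33% of the stretch of the path in which the bonds change, and S3-C9 reaches half of its change at 54% of that stretch.

I look again at C8, C1, S3 and C9. At 97% of the stretch of the path in which the bonds change the electronic energy at B3LYP-D3(BJ)/def2-SVP in the gas phase is 28.7 kcal/mol below the complex of the two partners, with C8-C1 at 1.52 Å (bond order 0.98), S3-C9 at 2.13 Å (0.79). At 97% of that stretch the path is not yet at its end: the energy there lies 6.4 kcal/mol above the minimum at the product end of the path. The calculation gives a -35.1 kcal/mol reaction energy in electronic energy between the minima at the two ends of the path at B3LYP-D3(BJ)/def2-SVP in the gas phase. On the same geometries the more reliable ωB97M-V/def2-TZVP gives this step a reaction energy of -46.8 kcal/mol.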